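Which bonds are lost and which are new in `COC(=O)[C:5]1=[C:3](CC#N)[CH2:6][N:8]=[N:9][CH2:4]1>>COC(=O)[C:5]([C:3](CC#N)=[CH2:6])=[CH2:4].[N:8]#[N:9]`, and what sits at the reacting atoms? C5 bears the methyl ester group and C3 bears the cyanomethyl group, and these two carbons are joined by a double bond. As drawn, from left to right, this step is a retro-Diels-Alder loss of dinitrogen from a 3,6-dihydropyridazine to a diene. The reactant `COC(=O)[C:5]1=[C:3](CC#N)[CH2:6][N:8]=[N:9][CH2:4]1` is a six-membered ring of four carbons and two nitrogens. C3 is bonded to the methylene carbon C6 and C5 to the methylene carbon C4. C6 carries N8 and C4 carries N9, and these two nitrogens are joined by a double bond and bear no hydrogen. The product side holds two molecules: the open-chain diene `[CH2:6]=[C:3](CC#N)[C:5](=[CH2:4])C(=O)OC`, with the carbon chain C6, C3, C5, C4, and dinitrogen `[N:8]#[N:9]`, made of N8 and N9. Two bonds break, C6-N8 and C4-N9, and the ring opens. C6-C3 rises to a double bond, and so does C5-C4. C3-C5 drops to a single bond. N9-N8 rises to a triple bond. C6 and C4 become the methylene ends of the diene, with the cyanomethyl group and the methyl ester group on its two inner carbons. The comparison is of electronic energies in the gas phase; both levels are run on one set of geometries, from B3LYP-D3(BJ)/def2-SVP; each reaction energy is taken between the separate, relaxed molecules of the two sides. At M06-2X/def2-TZVP this step's reaction energy is -34.8 kcal/mol; at ωB97M-V/def2-TZVP it is -34.1 kcal/mol: the reaction energy shifts by +0.7 kcal/mol. In this class, with 345 steps counted, the same change of level shifts the reaction energy by +1.1 kcal/mol in the median, by +0.6 kcal/mol to +1.8 kcal/mol in eight of ten; this step is among those counted and lies inside that span. With a further step of this class in hand, the reaction energy at ωB97M-V/def2-TZVP is estimated as the one at M06-2X/def2-TZVP plus 1.1 kcal/mol; the margin is 0.7 kcal/mol, as far as that span reaches from the median; that margin is on the change of level alone. Applied to this step, the rule turns -34.8 kcal/mol into -33.7 kcal/mol (plus 1.1 kcal/mol), against -34.1 kcal/mol at ωB97M-V/def2-TZVP; the difference, 0.4 kcal/mol, is inside the margin.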